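`Fc1c(F)c(F)c([C:8]#[C:7][CH2:9][B:2]2OCCO2)c(F)c1F.[CH2:3]=[O:1]>>Fc1c(F)c(F)c([C:8](=[C:7]=[CH2:9])[CH2:3][O:1][B:2]2OCCO2)c(F)c1F`

`Clc1ccc([C:8]#[C:7][CH2:9][B:2]2OCCO2)cc1.[CH2:3]=[O:1]>>Clc1ccc([C:8](=[C:7]=[CH2:9])[CH2:3][O:1][B:2]2OCCO2)cc1`

One class holds both reactions shown: taken from left to right as drawn, either one is a propargylboration of an aldehyde, in which the far end of the triple bond takes the carbonyl carbon over a ring of six.

The pentafluorophenyl member and the 4-chlorophenyl member share their reacting atoms. On the left-hand side of each stand two separate molecules. One is formaldehyde, with carbonyl carbon C3 and oxygen O1. The other holds a triple bond between C8 and C7, then the methylene carbon C9, then boron B2, which belongs to a five-membered ring with two oxygens and two carbons. The right-hand side of each is one molecule, an allene: C8, C7 and C9 are joined by two double bonds, C8 carries the methylene carbon C3, C3 carries O1, and O1 carries B2 in its ring.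

Two bonds form, C8-C3 and B2-O1, and one breaks, C9-B2. In the same change, C8-C7 drops to a double bond, C7-C9 rises to a double bond, and O1-C3 drops to a single bond.

The one group that is changed is the aryl group on C8. In the pentafluorophenyl member its ring has fluorine on all five free positions. In the 4-chlorophenyl member its ring has chlorine at the position opposite the attachment and hydrogen on the other four. On each side of each reaction this group is bonded directly to C8, an atom whose bonds change, and the halogen atoms lie further off on the ring.

Structures are not part of the comparison: reactants and products are those optimised at B3LYP-D3(BJ)/def2-SVP for both levels; only the level changes; the reaction energies stay electronic and in the gas phase; lower means more negative or less positive, and a lower member is named only where the two differ by more than 1.0 kcal/mol; right-hand side less left-hand side, taken between the separate, relaxed molecules of the two sides: that is either member's reaction energy.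

At B3LYP-D3(BJ)/def2-SVP the reaction energy of the pentafluorophenyl member is -48.7 kcal/mol and that of the 4-chlorophenyl member -48.5 kcal/mol; with a difference of 0.2 kcal/mol no lower member is named.

The reaction energies at B3LYP-D3(BJ)/def2-TZVP are -41.8 kcal/mol (the pentafluorophenyl member) and -43.5 kcal/mol (the 4-chlorophenyl member); the 4-chlorophenyl member's reaction energy is the lower of the two, by 1.7 kcal/mol.

The difference, the 4-chlorophenyl member's reaction energy less the pentafluorophenyl member's, is what a formal exchange would cost or give: the 4-chlorophenyl member's reaction forwards together with the pentafluorophenyl member's backwards.

Between B3LYP-D3(BJ)/def2-SVP and B3LYP-D3(BJ)/def2-TZVP the shifts in reaction energy are +6.9 kcal/mol for the pentafluorophenyl member, +5.0 kcal/mol for the 4-chlorophenyl member; the difference was +0.2 kcal/mol and becomes -1.7 kcal/mol: a change of 1.9 kcal/mol.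

The count for this class covers 37 pairs built from 41 reactions: by size, reaction energies shift by 5.3 kcal/mol in the median and differences change by 1.0 kcal/mol; eight in ten differences change by no more than 2.0 kcal/mol; a lower member is named at B3LYP-D3(BJ)/def2-SVP in 26 pairs; at B3LYP-D3(BJ)/def2-TZVP that member stays lower in 25, gives way in none, and the call is too close in 1; this pair was itself counted for the class.

If a further pair from the class is to be judged, no correction is applied: the difference at B3LYP-D3(BJ)/def2-SVP is taken over at B3LYP-D3(BJ)/def2-TZVP, and eight times out of ten that misses by 2.0 kcal/mol or less; the ranking is kept in 25 of 26 ranked pairs; a difference changes by 1.0 kcal/mol in the median, a reaction energy on its own shifts by 5.3 kcal/mol: at least twice as much; what is measured is the change of level, not the error of either level.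

Held against that rule, this pair's difference changes by 1.9 kcal/mol, within the rule's 2.0 kcal/mol; at B3LYP-D3(BJ)/def2-SVP no lower member can be named, while at B3LYP-D3(BJ)/def2-TZVP the 4-chlorophenyl member lies lower.

How often such an estimate holds was counted on some computed cases of the class; for further cases it may hold less often.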